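`CC(C)(C)[C:1](=O)[O:9]/[CH:6]=[CH:4]\[CH:3]=[N:2]\C`

N2-C1 has to form and O9-C1 has to break in the reaction `CC(C)(C)[C:1](=O)[O:9]/[CH:6]=[CH:4]\[CH:3]=[N:2]\C>>CC(C)(C)[C:1](=O)[N:2](C)/[CH:3]=[CH:4]\[CH:6]=[O:9]`. The step drawn here, read from left to right, is a 1,5-shift of an acyl group from oxygen to nitrogen. As drawn, C1 keeps its tert-butyl group and its carbonyl oxygen on both sides of the arrow.

On the left, O9 is singly bonded to C1 and to C6, and N2 carries the methyl group and a double bond to C3. Three carbons, C3, C4 and C6, link N2 to O9. On the right, N2 is bonded to C1, to C3 and to the methyl carbon, and O9 is the carbonyl oxygen of an aldehyde at C6. The drawing also rewrites the chain between these two atoms: C3-C4 rises to a double bond and C6-O9 rises to a double bond, while N2-C3 drops to a single bond and C4-C6 drops to a single bond.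

Two conventions apply to the discussion of the path. Unless something else is named, an energy here is an electronic energy at B3LYP-D3(BJ)/def2-SVP in the gas phase, and a barrier is counted from the minimum at the reactant end of the path. By bond order is meant the Wiberg bond order in the IAO basis, by charge the IAO charge.

What the drawing leaves open concerns the passage of C1 from O9 to N2: where the saddle point lies on the way, how far the two bonds have changed there, and how high it stands. The atoms to look at along the path are C1, N2 and O9. 2% into the stretch of the path in which the bonds change, the electronic energy at B3LYP-D3(BJ)/def2-SVP in the gas phase stands at 2.9 kcal/mol above the minimum at the reactant end of the path; N2-C1 is 2.47 Å long (bond order 0.07), O9-C1 is 1.41 Å long (0.92).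

Where does the transition state lie on the way of C1 from O9 to N2? The transition state comes at 47% of the stretch of the path in which the bonds change. How far have N2-C1 and O9-C1 changed at that saddle point? The two forming and breaking bonds have made 43% of their change in bond order at the transition state, on average: by that measure (under 40% early, over 60% late) it is central; where it lies on the way, in per cent of the stretch, is another measure.

What does it cost to carry C1 from O9 to N2? The calculation puts that climb at a barrier of 10.2 kcal/mol in electronic energy above the minimum at the reactant end of the path at B3LYP-D3(BJ)/def2-SVP in the gas phase. Beside it stands a barrier of 12.5 kcal/mol in electronic energy above the minimum at the reactant end of the path at ωB97M-V/def2-TZVP//B3LYP-D3(BJ)/def2-SVP in the gas phase. The path has a single stage.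

The stretch closes with the same atoms in view, C1, N2 and O9. 100% into the stretch of the path in which the bonds change, the electronic energy at B3LYP-D3(BJ)/def2-SVP in the gas phase stands at 2.0 kcal/mol below the minimum at the reactant end of the path; N2-C1 is 1.49 Å long (bond order 0.88), O9-C1 is 2.41 Å long (0.07). For the step as a whole, the computed result is a reaction energy of -2.9 kcal/mol in electronic energy between the minima at the two ends of the path at B3LYP-D3(BJ)/def2-SVP in the gas phase.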